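`C[C:4](C)=[N+:7]=[N-:5].CO[C:3](C)=[CH2:9]`

Two bonds have to be made in this case: C4-C9 forms and N5-C3 forms. Nothing is drawn as breaking. The partners are the diazo compound `C[C:4](C)=[N+:7]=[N-:5]` and the enol ether `CO[C:3](C)=[CH2:9]`, and the product is `CO[C@:3]1(C)[N:5]=[N:7][C:4](C)(C)[CH2:9]1`.

The drawn structures fix the connectivity. In the diazo compound, C4 carries two methyl groups and is doubly bonded to N7, which bears the formal positive charge; N7 is in turn doubly bonded to the terminal N5, which bears the formal negative charge. In the enol ether, C3 carries a methoxy group and a methyl group, while C9 is the unsubstituted methylene end of the double bond. The terminal nitrogen is joined to the substituted carbon and the diazo carbon to the methylene carbon. The product is a five-membered ring made up of three carbon atoms and two nitrogen atoms. In it C4-N7 drops to a single bond and C9-C3 drops to a single bond, and the remaining double bond lies between the two nitrogen atoms. C3 becomes a stereocentre.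

The drawings leave several matters open. How high is the barrier? Where on the path does the transition state lie? Does the ring close in one stage or through an intermediate? How far has each new bond come at a given point of the path? Only these four questions are taken up below.

Some conventions are needed before any value is quoted. For the bonding descriptors, bond orders are Wiberg bond orders in the IAO basis and charges are IAO charges. For the energies, unless something else is named, an energy here is an electronic energy at B3LYP-D3(BJ)/def2-SVP in the gas phase, and a barrier is counted from the complex of the two partners.

The path is followed from the reactant end, and the quantities to look at there are the two separations between the atoms that are to be joined. The calculation finds that at 1% of the stretch of the path in which the bonds change the electronic energy at B3LYP-D3(BJ)/def2-SVP in the gas phase is 9.8 kcal/mol above the complex of the two partners, with C4-C9 at 2.62 Å (bond order 0.05), N5-C3 at 2.68 Å (0.05).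

The next thing to look at is the top of the profile. The climb comes out as a barrier in electronic energy above the complex of the two partners at B3LYP-D3(BJ)/def2-SVP in the gas phase that comes to 18.1 kcal/mol. A single-point evaluation on the same geometry yields a barrier in electronic energy above the complex of the two partners at ωB97M-V/def2-TZVP//B3LYP-D3(BJ)/def2-SVP in the gas phase that comes to 19.3 kcal/mol. As to its location, the transition state comes at 32% of the stretch of the path in which the bonds change, and judged by how far the bond changes have come, the transition state is early.

On the shape of the profile, the path runs in one stage. For the progress of each new bond taken singly, two markers are available: C4-C9 is half changed at 42% of the stretch of the path in which the bonds change, and N5-C3 is half changed at 52% of that stretch. These two markers are given as computed, and this discussion draws no sequence from them.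

What remains is the product end, where the same two contacts are to be inspected again, now as ring bonds of the closing heterocycle. In the optimised path, at 96% of the stretch of the path in which the bonds change the electronic energy at B3LYP-D3(BJ)/def2-SVP in the gas phase is 21.5 kcal/mol below the complex of the two partners, with C4-C9 at 1.58 Å (bond order 0.96), N5-C3 at 1.71 Å (0.80).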